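Begin at the reactant end of the path, with the bicyclic lactone `O=C[C@]1(F)C[C@H]2C=C[C@@H]1C(=O)O2` intact; the reaction as drawn is `O=C[C@]1(F)C[C@H:1]2[CH:7]=[CH:3][C@@H:5]1[C:8](=O)[O:2]2>>O=[C:8]=[O:2].O=C[C@]1(F)C[CH:1]=[CH:7][CH:3]=[CH:5]1`. The step drawn here, read from left to right, is a retro-Diels-Alder loss of carbon dioxide from the bicyclic adduct of a 2-pyrone and an alkene.

In the reactant, C1 and C5 are the bridgeheads, and three bridges join them. One bridge is the double bond between C7 and C3, with C7 on C1 and C3 on C5. One is the lactone link, with O2 on C1 and the carbonyl carbon C8 on C5, and O2 and C8 bonded to each other. The third is a methylene group next to C1 and a quaternary carbon next to C5, and that carbon bears fluorine and an aldehyde group. Any two bridges close a six-membered ring.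

Two bonds break in this step, C5-C8 and C1-O2, and C8 and O2 leave with the carbonyl oxygen as carbon dioxide. O2-C8 rises to a double bond. C5-C3 and C7-C1 each rise to a double bond, and C3-C7 drops to a single bond. What remains is a six-membered ring with two double bonds, the fluorine and the aldehyde group still on the quaternary carbon.

What is open is where the top of the climb lies, how high it stands, and in what order C5-C8 and C1-O2 go. What follows is electronic energy at B3LYP-D3(BJ)/def2-SVP in the gas phase, with each barrier counted from the minimum at the reactant end of the path, wherever nothing else is named. Here by bond order is meant the Wiberg bond order in the IAO basis.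

Now look at C5-C8 and C1-O2: the point at 27% of the stretch of the path in which the bonds change has an electronic energy at B3LYP-D3(BJ)/def2-SVP in the gas phase of 22.8 kcal/mol above the minimum at the reactant end of the path, with 1.60 Å for C5-C8 (bond order 0.84), 1.93 Å for C1-O2 (0.60).

Where does the transition state lie? The transition state is reached at 51% of the stretch of the path in which the bonds change.

How high does it stand? The calculation gives a 30.9 kcal/mol barrier in electronic energy above the minimum at the reactant end of the path at B3LYP-D3(BJ)/def2-SVP in the gas phase. Beside it stands a 37.4 kcal/mol barrier in electronic energy above the minimum at the reactant end of the path at ωB97M-V/def2-TZVP//B3LYP-D3(BJ)/def2-SVP in the gas phase.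

How far have the two breaking bonds gone at the transition state? At the transition state the two breaking bonds stand, on average, at 53% of their change in bond order; under 40% counts as early and over 60% as late, so it is central; the per cent of the stretch measures something else, the place on the way.

The path runs in one stage.

Do C5-C8 and C1-O2 change together, or one after the other? Along the path C5-C8 lags behind C1-O2. C1-O2 has made half of its change by 38% of the stretch of the path in which the bonds change, and C5-C8 has made half of its change by 59% of that stretch.

Look again at C5-C8 and C1-O2: the point at 75% of the stretch of the path in which the bonds change has an electronic energy at B3LYP-D3(BJ)/def2-SVP in the gas phase of 22.5 kcal/mol above the minimum at the reactant end of the path, with 2.09 Å for C5-C8 (bond order 0.25), 2.37 Å for C1-O2 (0.07).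

From the point at 75% of that stretch the energy has 33.5 kcal/mol yet to fall to the minimum at the product end of the path. The step as a whole comes to a -11.0 kcal/mol reaction energy in electronic energy between the minima at the two ends of the path at B3LYP-D3(BJ)/def2-SVP in the gas phase.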